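`COC(=O)C[N+:8](=[CH2:1])[O-:3].c1ccc([C:4]#[CH:9])nc1`

All right, let us start with what is on the board. On the left we have the nitrone: C1 is a bare methylene on N8, and O3 is bonded to N8 as well. N8 carries the formal positive charge, O3 carries the negative one, and the third group on N8 is a methylene bearing the methyl ester. Its partner is a terminal alkyne: C9 carries a hydrogen, and C4 is bonded to the pyridine ring at the carbon next to the ring nitrogen. We write the whole step out: `COC(=O)C[N+:8](=[CH2:1])[O-:3].c1ccc([C:4]#[CH:9])nc1>>COC(=O)C[N:8]1[CH2:1][C:4](c2ccccn2)=[CH:9][O:3]1`.

The step drawn here, read from left to right, is a 1,3-dipolar cycloaddition of a nitrone to an alkyne.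

C1-C4 forms and O3-C9 forms, so a five-membered ring closes through C1, C4, C9, O3 and N8. C1-N8 drops to a single bond, and C4-C9 drops from a triple to a double bond.

Now let us follow the forecaster through these structures. The forecaster reasoned that the pyridine ring conjugates with the triple bond and that this lowers its lowest unoccupied orbital. The forecaster thought that the ester-bearing methylene on N8 pulls some electron density off the nitrone. The forecaster expected the nitrone to donate into the alkyne and reasoned from that to a figure for the barrier. The forecaster expected a strongly exothermic step as well, since two new single bonds should replace pi bonds. The forecaster argued that an alkyne pi bond is weaker than an alkene one. The forecaster reasoned that the leftover double bond would gain from conjugation with the pyridine ring.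

Now we need numbers, and we fix our terms for them. The level is ωB97M-V/def2-TZVP//B3LYP-D3(BJ)/def2-SVP in the gas phase, the energies are given in electronic energy and a barrier is counted from the separated molecules, unless something else is named. The calculation gives a barrier of 9.9 kcal/mol at ωB97M-V/def2-TZVP//B3LYP-D3(BJ)/def2-SVP in the gas phase, in electronic energy, above the separated molecules. As for the climb to the saddle point, the blind forecast of 15.0 kcal/mol for the barrier in electronic energy above the separated molecules at ωB97M-V/def2-TZVP//B3LYP-D3(BJ)/def2-SVP in the gas phase turned out 5.1 kcal/mol too high.

Let us keep those structures and change only the method for the energy. One set of structures, the saddle point and the minima on both sides as optimised at B3LYP-D3(BJ)/def2-SVP, gives a barrier in electronic energy above the separated molecules in the gas phase of 3.1 kcal/mol at B3LYP-D3(BJ)/def2-SVP, 12.4 kcal/mol at B3LYP/6-31G(d), 11.3 kcal/mol at M06-2X/def2-TZVP and 9.9 kcal/mol at ωB97M-V/def2-TZVP. We take two of those methods in turn against the first entry. With B3LYP-D3(BJ)/def2-SVP as the reference, B3LYP/6-31G(d)//B3LYP-D3(BJ)/def2-SVP gives a barrier, counted from the separated molecules, that is 9.3 kcal/mol higher, in electronic energy in the gas phase. For the other one, with B3LYP-D3(BJ)/def2-SVP as the reference, M06-2X/def2-TZVP//B3LYP-D3(BJ)/def2-SVP gives a barrier, counted from the separated molecules, that is 8.2 kcal/mol higher, in electronic energy in the gas phase.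

Where does the step lead? The path ends with a reaction energy of -50.6 kcal/mol at ωB97M-V/def2-TZVP//B3LYP-D3(BJ)/def2-SVP in the gas phase, in electronic energy, between the minima at the two ends of the path. We also have a reaction energy of -48.0 kcal/mol at B3LYP-D3(BJ)/def2-SVP in the gas phase, in electronic energy, between the minima at the two ends of the path. The two sides show a reaction energy of -57.6 kcal/mol at ωB97M-V/def2-TZVP//B3LYP-D3(BJ)/def2-SVP in the gas phase, in electronic energy, between the separate, relaxed molecules of the two sides. The blind forecast of -42.0 kcal/mol for the reaction energy in electronic energy between the separate, relaxed molecules of the two sides at ωB97M-V/def2-TZVP//B3LYP-D3(BJ)/def2-SVP in the gas phase turned out 15.6 kcal/mol too high.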